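How high is the barrier for this step, `C[S@:2]([CH2:7][C:3](Cl)=[CH2:1])=[N:9]C(=O)c1ccc(C#N)cc1>>C[S:2][N:9](C(=O)c1ccc(C#N)cc1)[CH2:1][C:3](Cl)=[CH2:7]`, and what does its transition state look like?

Let us take it slowly, from the structures. On seeing them, the forecaster pictured a compact cyclic transition state with a partly formed bond to nitrogen and a stretched, partly broken bond to sulfur.

The step drawn here, read from left to right, is a [2,3] rearrangement of an allyl sulfilimine to an N-allyl sulfenamide.

Now read the drawing with me. In the reactant, S2 carries a methyl group, C7 and N9, with a double bond drawn to N9. N9 carries the acyl group, a carbonyl joined to a benzene ring that bears a cyano group opposite the carbonyl. C3 carries the chlorine and is joined to C7 and to the methylene end C1. Follow the chain from S2 through C7 and C3 to C1. N9 is attached to sulfur, so C1 and N9 stand at the two ends of one chain of atoms. C1-N9 forms and C7-S2 breaks, while C3-C7 rises to a double bond and C1-C3 and S2-N9 each drop to a single bond. In the product, N9 has three neighbours: S2, C1 and the carbonyl carbon.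

The forecaster reasoned that the acyl group would draw on the lone pair of N9 and make that nitrogen a weaker nucleophile, which should raise the barrier somewhat. It also expected an entropic penalty for organising the cyclic array. The forecaster argued that the transition state should be early because the step should be exergonic and the breaking carbon-sulfur bond should be long and weak. The forecaster concluded that C1-N9 would still be long and that C7-S2 would be stretched only modestly. The forecaster guessed a figure for the barrier and one for each of those two lengths.

Now we can turn to the calculation, one item at a time. The optimised saddle point has a single imaginary frequency of 252i cm-1, and of the stretching of the two forming and breaking bonds in the imaginary mode, C1-N9 makes up 63%.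

Take the carbon-sulfur bond next. The path opens with C7-S2 measuring 1.88 Å at the reactant end of the path. The saddle point then has C7-S2 measuring 2.43 Å at the transition state. The forecast of 2.30 Å for C7-S2 proved 0.13 Å too short, which counts as a hit.

On the nitrogen side, the same structure shows C1-N9 measuring 2.28 Å. The forecast of 2.20 Å for C1-N9 proved 0.08 Å too short, which counts as a hit. The new bond settles at C1-N9 measuring 1.46 Å at the product end of the path.

How high is the climb to that structure? The level is ωB97M-V/def2-TZVP//B3LYP-D3(BJ)/def2-SVP in the gas phase, the energies are given in free energy (harmonic, 1 M) and a barrier is counted from the reactant at its lowest located minimum, unless something else is named. One set of structures, the saddle point and the minima on both sides as optimised at B3LYP-D3(BJ)/def2-SVP, gives a barrier in free energy (harmonic, 1 M) above the reactant at its lowest located minimum in the gas phase of 14.9 kcal/mol at B3LYP-D3(BJ)/def2-SVP, 22.1 kcal/mol at M06-2X/6-31G(d), 22.8 kcal/mol at PBE0-D3(BJ)/def2-TZVP, 22.6 kcal/mol at ωB97X-D/6-311+G(d,p) and 26.6 kcal/mol at ωB97M-V/def2-TZVP. The blind forecast of 22.0 kcal/mol for the barrier in free energy (harmonic, 1 M) above the reactant at its lowest located minimum at ωB97M-V/def2-TZVP//B3LYP-D3(BJ)/def2-SVP in the gas phase proved 4.6 kcal/mol too low.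

Past the saddle point the path runs on to the product, with a -14.9 kcal/mol reaction energy at ωB97M-V/def2-TZVP//B3LYP-D3(BJ)/def2-SVP in the gas phase, in free energy (harmonic, 1 M), between the reactant and the product, each at its lowest located minimum.

That leaves your second question, the look of the transition state. The bond orders are of Wiberg's kind, in the IAO basis and the charges are IAO charges, at B3LYP-D3(BJ)/def2-SVP. Along the path the bonds change in one stage. The two bonds that change as drawn carry a C1-N9 bond order of 0.28 at the transition state and a C7-S2 bond order of 0.39. The two carbon-carbon bonds of the chain carry a C1-C3 bond order of 1.50 and a C3-C7 bond order of 1.41.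

Look at the atoms as well. Sulfur runs from a charge of 0.86 e on S2 at the reactant end of the path to a charge of 0.57 e on S2 at the transition state. Nitrogen runs from a charge of -0.68 e on N9 at the reactant end of the path to a charge of -0.55 e on N9 at the transition state.

Now put the bonds on a scale from reactant to product. C1-N9 has covered 28% of the way to its product bond order. C7-S2 has covered 53% of the way to its product bond order. On average the two forming and breaking bonds stand at 40% of their change in bond order. The blind forecast that the transition state would be early does not hold: the transition state is central.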